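`CC(=O)[N:3]=[S@:7](c1cccnc1)[CH2:2][C:8](C)=[CH2:5]`

Notes on this step, for later use. On the left, S7 carries three groups: the nitrogen N3, a pyridine ring bonded through the ring carbon meta to the ring nitrogen, and the methylene carbon C2. N3 bears an acetyl group. C2 is bonded to C8, which bears a methyl group and is joined by a double bond to the methylene end C5. The step as drawn: `CC(=O)[N:3]=[S@:7](c1cccnc1)[CH2:2][C:8](C)=[CH2:5]>>CC(=O)[N:3]([CH2:5][C:8](C)=[CH2:2])[S:7]c1cccnc1`. The step drawn here, read from left to right, is a [2,3] rearrangement of an allyl sulfilimine to an N-allyl sulfenamide.

The left-hand molecule has no formal charges as drawn: S7 and N3 share a double bond, N3 has two neighbours, and S7 carries a stereo mark. The right-hand molecule is an isomer of it, with N3 bonded to three neighbours: the acetyl carbon, S7 and C5. S7 has two neighbours there, N3 and the pyridine ring carbon, and its stereo mark is gone. The sulfur-nitrogen bond is drawn single on this side.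

C5-N3 is the new bond on the product side, and it joins the former methylene end of the chain to the nitrogen. C2-S7 is lost, which detaches the chain from sulfur. Along the three-carbon chain, C8-C2 rises to a double bond and C5-C8 drops to a single bond. C2 is now the methylene end, bonded to C8 alone among the heavy atoms, while C5 stands between N3 and C8. The methyl group sits on C8, the central carbon of the chain.

All energies are electronic energies in the gas phase; one set of geometries, optimised at B3LYP-D3(BJ)/def2-SVP, serves both levels; reaction energies are differences between the reactant and the product, each at its lowest located minimum. The reaction energy of this step is -25.8 kcal/mol at M06-2X/def2-TZVP, -23.8 kcal/mol at ωB97M-V/def2-TZVP; the shift is +2.0 kcal/mol. Over 70 counted steps of this class, the same change of level shifts the reaction energy by +1.2 kcal/mol in the median, by +0.4 kcal/mol to +1.8 kcal/mol in eight of ten; this step, one of those counted, lies over that span. For a further step in this class, the class's rule gives that step's reaction energy at ωB97M-V/def2-TZVP as the one at M06-2X/def2-TZVP plus 1.2 kcal/mol, give or take 0.8 kcal/mol, as far as that span reaches from the median; what the margin covers is the shift's spread among the counted steps, not the error of either level; in this class the margin exceeds half of the median shift (0.8 kcal/mol against 1.2 kcal/mol): eight of ten counted steps shift the same way, by anything from +0.4 kcal/mol to +1.8 kcal/mol, so the rule gives the direction rather than the size. Worked on this step, -25.8 kcal/mol plus 1.2 kcal/mol makes -24.6 kcal/mol; the calculation at ωB97M-V/def2-TZVP has -23.8 kcal/mol, 0.8 kcal/mol away, inside the margin; the rule aside, 2.0 kcal/mol separates the value at M06-2X/def2-TZVP from the value at ωB97M-V/def2-TZVP; a step beyond the span's end nearer the median can still lie inside the margin, which is the span's longer side.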